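`C[Si](C)(C)[C@H:2]([CH2:7][CH:8]=[CH2:3])[CH:5]=[CH2:6]>>C[Si](C)(C)/[CH:2]=[CH:5]\[CH2:6][CH2:3][CH:8]=[CH2:7]`

`FC(F)(F)[C@H:2]([CH2:7][CH:8]=[CH2:3])[CH:5]=[CH2:6]>>FC(F)(F)/[CH:2]=[CH:5]\[CH2:6][CH2:3][CH:8]=[CH2:7]`

As drawn, from left to right, either reaction is a Cope rearrangement.

The single change between the two structures is the group on C2: a trimethylsilyl group in the trimethylsilyl member, a trifluoromethyl group in the trifluoromethyl member. Everything else in the drawing is shared. Each reactant is a chain of six carbons running C6, C5, C2, C7, C8, C3, with a terminal double bond at each end, C5-C6 and C3-C8. C2 and C7 are the two saturated carbons in the middle of the chain; C2 is a stereocentre carrying one hydrogen, and C7 is a methylene. The new bond C3-C6 joins the two chain ends, and C7-C2 breaks in the middle of the chain. C3-C8 and C5-C6 each drop to a single bond; C8-C7 and C2-C5 each rise to a double bond. The varied group sits directly on a reacting atom: C2 gives up its bond to C7 and keeps the group. Each product is a new six-carbon chain running C2, C5, C6, C3, C8, C7, with a terminal double bond C8-C7 and an internal one C2-C5. The group stands on C2, drawn cis to C6 across C2-C5, and the stereocentre is gone.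

No structure is optimised anew for either level: the geometries are those of B3LYP-D3(BJ)/def2-SVP; a gap is called only where it is larger than 1.0 kcal/mol; the zero of both barriers is the reactant at its lowest located minimum; all barriers here are electronic energies in the gas phase.

For the trimethylsilyl member the barrier at B3LYP-D3(BJ)/def2-SVP is 32.4 kcal/mol, for the trifluoromethyl member it is 32.4 kcal/mol: the two are the same to the tenth, too close to call.

At B3LYP-D3(BJ)/def2-TZVP the calculation gives 32.5 kcal/mol for the trimethylsilyl member and 33.6 kcal/mol for the trifluoromethyl member: the trimethylsilyl member has the lower one, by 1.1 kcal/mol.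

Between B3LYP-D3(BJ)/def2-SVP and B3LYP-D3(BJ)/def2-TZVP the two barriers move by +0.1 kcal/mol (the trimethylsilyl member) and +1.2 kcal/mol (the trifluoromethyl member); the gap between the two, counted as the trifluoromethyl member's barrier less the trimethylsilyl member's, changes from 0.0 kcal/mol to +1.1 kcal/mol, by 1.1 kcal/mol.

Over 249 counted pairs, made of 192 reactions of this class, the same change of level moves a barrier by 0.4 kcal/mol in the median and a pair's gap by 0.3 kcal/mol, sizes without sign; eight of ten gaps move by 0.6 kcal/mol or less; 150 of the pairs have a gap that is called at B3LYP-D3(BJ)/def2-SVP: at B3LYP-D3(BJ)/def2-TZVP the order is kept in 140 of these, turned round in none and too close to call in 10; this pair is among those counted.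

If a further pair of this class is in question, take the gap at B3LYP-D3(BJ)/def2-SVP as the estimate of the gap at B3LYP-D3(BJ)/def2-TZVP, usually to within 0.6 kcal/mol; a barrier by itself moves by 0.4 kcal/mol in the median, more than a gap (0.3 kcal/mol) but less than twice as far; the 0.6 kcal/mol comes from the spread of the gaps' moves and holds nothing of the error of either level.

The gap of this pair moves by 1.1 kcal/mol, which lies beyond the 0.6 kcal/mol of eight in ten; the order of the two is too close to call at B3LYP-D3(BJ)/def2-SVP and called at B3LYP-D3(BJ)/def2-TZVP, with the trimethylsilyl member the lower.

How often such an estimate holds was counted on some computed cases of the class; for further cases it may hold less often.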